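A student asks: when this diazo compound meets this alkene, which way round does the new ring close, and how high is the barrier each way?

Let us begin with what the drawings show. The diazo compound is `C[C:2](C)=[N+:9]=[N-:6]`. Its carbon C2 carries two methyl groups and is double-bonded to N9, and N9 is bonded in turn to the terminal nitrogen N6. The alkene is `C[C:1](C)=[CH:4]CC#N`. At one end of its double bond, C1 carries two methyl groups. At the other end, C4 carries one hydrogen and a methylene group that leads on to the cyano group.

The atoms that must react are C2 and N6 at the two ends of the diazo unit, and C1 and C4 of the alkene. Each end of the diazo unit must bond to one alkene carbon, and there are two ways to pair them. In one pairing, C2-C4 forms and N6-C1 forms: `C[C:2](C)=[N+:9]=[N-:6].C[C:1](C)=[CH:4]CC#N>>C[C:2]1(C)[N:9]=[N:6][C:1](C)(C)[CH:4]1CC#N`. Here C1, with its two methyl groups, ends up on nitrogen, and this is the methyl-bearing carbon at nitrogen path. In the other pairing, C2-C1 forms and N6-C4 forms: `C[C:2](C)=[N+:9]=[N-:6].C[C:1](C)=[CH:4]CC#N>>C[C:2]1(C)[N:9]=[N:6][C@@H:4](CC#N)[C:1]1(C)C`. Here C1 ends up on carbon, and this is the methyl-bearing carbon at carbon path. Two bonds form on each path. Each product is a five-membered ring holding C2, N9, N6, C1 and C4, and on each path C2-N9 drops to a single bond and C1-C4 drops to a single bond. On the second path, C1 and C2 become neighbours in the ring, each with its two methyl groups.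

What would one expect from the structures alone? The forecaster reasoned that attack of C2 on C4 would leave positive charge building on C1, where two methyl groups would stabilize it. The forecaster thought that a bond between C2 and C1 would press four methyl groups into a single contact at the transition state. The forecaster judged that these two arguments would point the same way. The forecaster expected that the methyl-bearing carbon at nitrogen path would have the clearly lower barrier, and it guessed a value for the gap.

Here the level is ωB97M-V/def2-TZVP//B3LYP-D3(BJ)/def2-SVP in the gas phase, energies are told in electronic energy and a barrier is measured from the separated molecules, save where something else is named. On the barriers: the blind forecast that the methyl-bearing carbon at nitrogen path would have the lower barrier holds: the barrier in electronic energy above the separated molecules at ωB97M-V/def2-TZVP//B3LYP-D3(BJ)/def2-SVP in the gas phase on the methyl-bearing carbon at nitrogen path, 12.4 kcal/mol, is lower than that on the methyl-bearing carbon at carbon path, 14.6 kcal/mol. The blind forecast of 5.0 kcal/mol for the gap by which the methyl-bearing carbon at nitrogen path would lie below the other, both barriers taken in electronic energy above the separated molecules at ωB97M-V/def2-TZVP//B3LYP-D3(BJ)/def2-SVP in the gas phase, came out 2.8 kcal/mol too large.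

Now to the saddle points themselves. The methyl-bearing carbon at nitrogen path shows lengths of 2.32 Å for C2-C4 and 2.22 Å for N6-C1 at the transition state of the methyl-bearing carbon at nitrogen path. Its rival shows lengths of 2.33 Å for C2-C1 and 2.19 Å for N6-C4 at the transition state of the methyl-bearing carbon at carbon path. With both saddle points in hand, the methyl-bearing carbon at nitrogen path is favoured over the methyl-bearing carbon at carbon path, of the paths computed: the barrier in electronic energy above the separated molecules at ωB97M-V/def2-TZVP//B3LYP-D3(BJ)/def2-SVP in the gas phase of the methyl-bearing carbon at nitrogen path lies 2.2 kcal/mol below that of the methyl-bearing carbon at carbon path.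

What do the two transition states look like from the inside? Bond orders are Wiberg bond orders in the IAO basis and charges are IAO charges, at B3LYP-D3(BJ)/def2-SVP. How far has each new bond come? C2-C4 and N6-C1 are about equally far along at the transition state of the methyl-bearing carbon at nitrogen path, and at the transition state of the methyl-bearing carbon at carbon path, C2-C1 and N6-C4 are about equally far along. Along the whole reaction coordinate, the transition state is early in both paths. At the two ends of the diazo unit, the two paths are about the same in the charge on C2 and the charge on N6, all at the transition state.

The alkene carbons can be read atom by atom. The methyl-bearing carbon at nitrogen path shows C4 with a charge of -0.18 e at the transition state of the methyl-bearing carbon at nitrogen path and C1 with a charge of 0.02 e. The methyl-bearing carbon at carbon path shows C4 with a charge of -0.16 e at the transition state of the methyl-bearing carbon at carbon path and C1 with a charge of 0.00 e.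

Two further comparisons remain for you to set beside the gap. One concerns the method used for the geometries: the barrier in electronic energy above the separated molecules at B3LYP-D3(BJ)/def2-SVP in the gas phase on the methyl-bearing carbon at carbon path, 10.6 kcal/mol, is higher than that on the methyl-bearing carbon at nitrogen path, 9.0 kcal/mol. The other concerns the two ring products: the reaction energy in electronic energy between the separate, relaxed molecules of the two sides at ωB97M-V/def2-TZVP//B3LYP-D3(BJ)/def2-SVP in the gas phase on the methyl-bearing carbon at nitrogen path, -43.9 kcal/mol, is lower than that on the methyl-bearing carbon at carbon path, -41.6 kcal/mol.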